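Two bonds have to break in `C[CH2:3][OH:6].CC/[CH:5]=[N:4]/C>>C[CH:3]=[O:6].CC[CH2:5][NH:4]C`, H3-C3 and O6-H6, and two have to form, H3-C5 and H6-N4. The step drawn here, read from left to right, is an uncatalysed transfer of two hydrogens from an alcohol to an imine. What else do the structures demand? C3 stays bonded to O6, and C5 stays bonded to N4. C3-O6 gains double-bond character, and C5-N4 drops to a single bond.

Before any barrier can be trusted as a number, one has to ask where the structures come from. The saddle point and the minima on both sides were optimised at B3LYP-D3(BJ)/def2-SVP, and every other level here is a single point on those same structures. The convention needs stating as well. The level is B3LYP-D3(BJ)/def2-SVP in the gas phase, the energies are given in electronic energy and a barrier is counted from the separated molecules, unless something else is named.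

What has to be known next is how much of a barrier belongs to the level chosen. What does another basis set do on the same functional? What does another functional do? How far apart do the levels lie for this one saddle point?

Begin with a change of basis set alone: in electronic energy in the gas phase, the change from B3LYP-D3(BJ)/def2-SVP to B3LYP-D3(BJ)/def2-TZVP//B3LYP-D3(BJ)/def2-SVP raises the barrier, counted from the separated molecules, by 4.6 kcal/mol. Next comes a change of functional and basis set: in electronic energy in the gas phase, the change from B3LYP-D3(BJ)/def2-SVP to M06-2X/6-311+G(d,p)//B3LYP-D3(BJ)/def2-SVP raises the barrier, counted from the separated molecules, by 9.5 kcal/mol. The same functional with another basis set is the next case to check: in electronic energy in the gas phase, the change from B3LYP-D3(BJ)/def2-SVP to M06-2X/def2-TZVP//B3LYP-D3(BJ)/def2-SVP raises the barrier, counted from the separated molecules, by 9.9 kcal/mol. Then comes another functional again: in electronic energy in the gas phase, the change from B3LYP-D3(BJ)/def2-SVP to ωB97M-V/def2-TZVP//B3LYP-D3(BJ)/def2-SVP raises the barrier, counted from the separated molecules, by 9.7 kcal/mol. The remaining level differs from the geometry's own in functional alone: in electronic energy in the gas phase, the change from B3LYP-D3(BJ)/def2-SVP to ωB97X-D/def2-SVP//B3LYP-D3(BJ)/def2-SVP raises the barrier, counted from the separated molecules, by 3.8 kcal/mol.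

Those are differences, and a sceptic also wants the barriers themselves. In the calculation, one set of structures, the saddle point and the minima on both sides as optimised at B3LYP-D3(BJ)/def2-SVP, gives a barrier in electronic energy above the separated molecules in the gas phase of 19.3 kcal/mol at B3LYP-D3(BJ)/def2-SVP, 23.9 kcal/mol at B3LYP-D3(BJ)/def2-TZVP, 28.8 kcal/mol at M06-2X/6-311+G(d,p), 29.2 kcal/mol at M06-2X/def2-TZVP, 29.0 kcal/mol at ωB97M-V/def2-TZVP and 23.1 kcal/mol at ωB97X-D/def2-SVP.

How do the two sides of the reaction lie against each other at each level? The structures' own level comes first, with a reaction energy of -5.2 kcal/mol at B3LYP-D3(BJ)/def2-SVP in the gas phase, in electronic energy, between the separate, relaxed molecules of the two sides. The change of basis set brings a reaction energy of -3.5 kcal/mol at B3LYP-D3(BJ)/def2-TZVP//B3LYP-D3(BJ)/def2-SVP in the gas phase, in electronic energy, between the separate, relaxed molecules of the two sides. Next the calculation has a reaction energy of -2.7 kcal/mol at M06-2X/6-311+G(d,p)//B3LYP-D3(BJ)/def2-SVP in the gas phase, in electronic energy, between the separate, relaxed molecules of the two sides. Then there is a reaction energy of -2.5 kcal/mol at M06-2X/def2-TZVP//B3LYP-D3(BJ)/def2-SVP in the gas phase, in electronic energy, between the separate, relaxed molecules of the two sides. Another functional gives a reaction energy of -3.8 kcal/mol at ωB97M-V/def2-TZVP//B3LYP-D3(BJ)/def2-SVP in the gas phase, in electronic energy, between the separate, relaxed molecules of the two sides. The remaining value is a reaction energy of -6.3 kcal/mol at ωB97X-D/def2-SVP//B3LYP-D3(BJ)/def2-SVP in the gas phase, in electronic energy, between the separate, relaxed molecules of the two sides.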